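In the reactant `CC(C)[C:4](=O)[C:7]1(C)[CH:9]=[CH:1][CH:3]=[CH:2]1` the ring carbon C7 is quaternary: it bears a methyl group and an acyl group whose carbonyl carbon, C4, also carries an isopropyl group. The two ring neighbours of C7 are C9 and C2, and apart from their labels they bear the same groups: each has one hydrogen and a double bond to a further ring carbon. Those further ring carbons, C1 and C3, also bear one hydrogen each, and the five carbons make up a cyclopentadiene ring, with C9 doubly bonded to C1 and C2 doubly bonded to C3. The reaction as drawn, with labels on the reacting atoms, is `CC(C)[C:4](=O)[C@:7]1(C)[CH:9]=[CH:1][CH:3]=[CH:2]1>>CC(C)[C:4](=O)[C@H:9]1[C:7](C)=[CH:2][CH:3]=[CH:1]1`. The step drawn here, read from left to right, is a [1,5]-sigmatropic shift of an acyl group around a cyclopentadiene ring. C4 starts on C7, and its partner in the new bond is C9, a ring neighbour of C7. C4-C7 breaks and C4-C9 forms in the same step. The carbonyl oxygen and the isopropyl group stay on C4, the methyl group stays on C7, and the five ring carbons stay joined in one ring. Inside that ring the double bonds change place. C9-C1 drops to a single bond, and C3-C2 drops to a single bond. C7-C2 rises to a double bond, and C1-C3 rises to a double bond. What is new in the product `C[C:7]1=[CH:2][CH:3]=[CH:1][C@H:9]1[C:4](=O)C(C)C` is the saturated ring carbon C9, which bears hydrogen and the acyl group, while C7 is now a doubly bonded ring carbon with the methyl group as its one substituent. The geometries come from B3LYP-D3(BJ)/def2-SVP; the barriers, electronic energies in the gas phase, count from the reactant at its lowest located minimum. The barrier of this step: 18.1 kcal/mol at B3LYP/def2-SVP; 18.4 kcal/mol at B3LYP-D3(BJ)/def2-SVP; the move, +0.3 kcal/mol. That move has a median of +0.4 kcal/mol in its class (136 steps computed alike) and runs from -0.3 kcal/mol to +1.2 kcal/mol in eight of ten: this step lies inside that span. The class's median move, +0.4 kcal/mol, is small: what counts on a next step of this class computed alike is the allowance: the barrier at B3LYP/def2-SVP with the median added came within 0.8 kcal/mol of the barrier at B3LYP-D3(BJ)/def2-SVP in eight of ten or more of these steps. For this step too the sum came within the allowance: 18.5 kcal/mol, 0.1 kcal/mol from its barrier at B3LYP-D3(BJ)/def2-SVP; taken as it is, the barrier at B3LYP/def2-SVP misses that at B3LYP-D3(BJ)/def2-SVP by 0.3 kcal/mol; this step is itself among the 136 steps counted.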